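What happens to these two molecules, bond by bond?

Let us begin with the frontier orbitals of the two molecules in `CO[Si:3]C.Clc1ccc([SiH3:2])cc1>>CO[Si@H:3](C)[SiH2:2]c1ccc(Cl)cc1`. Here partner A is `CO[Si:3]C`, which bears Si3, and partner B is `[SiH3:2]c1ccc(Cl)cc1`, which bears Si2 and H2. On one side the calculation places the HOMO of partner A at -5.9 eV at B3LYP-D3(BJ)/def2-SVP and the LUMO of partner A at -1.6 eV at B3LYP-D3(BJ)/def2-SVP. On the other side it places the HOMO of partner B at -6.9 eV at B3LYP-D3(BJ)/def2-SVP and the LUMO of partner B at -1.0 eV at B3LYP-D3(BJ)/def2-SVP. Which pairing across the two partners has the narrower gap? Setting the orbitals against each other, the gap from the HOMO of partner A to the LUMO of partner B at B3LYP-D3(BJ)/def2-SVP, 4.9 eV, is smaller than the gap from the HOMO of partner B to the LUMO of partner A at B3LYP-D3(BJ)/def2-SVP, 5.3 eV.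

Now look at the drawn structures. Si3 carries a methoxy group and a methyl group, and those are its two bonds. Si2 carries a chlorine-bearing benzene ring and three hydrogens, and H2 is one of those hydrogens. The step drawn here, read from left to right, is an insertion of a silylene into the Si-H bond of a hydrosilane. Two bonds form, Si3-Si2 and Si3-H2, and one breaks, Si2-H2. Does all of this happen in one passage over a single saddle point, and what does that point look like?

The path has a single stage. The saddle point, with a single imaginary frequency of 334i cm-1, has Si3-Si2 at 2.39 Å at the transition state. Where does H2 stand between the two silicon atoms there? In the optimised structure, Si2-H2 at the transition state, 1.70 Å, is shorter than Si3-H2, 1.78 Å. For scale, the ends of the path hold Si2-H2 at 1.50 Å at the reactant end of the path, Si3-H2 at 1.50 Å at the product end of the path and Si3-Si2 at 2.37 Å.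

How far has each bond come? Here charges are IAO charges and bond orders are Wiberg bond orders in the IAO basis, at B3LYP-D3(BJ)/def2-SVP. Si3-Si2 has covered 72% of the way to its product bond order at the transition state, while Si3-H2 has covered 53% of the way to its product bond order. For the breaking bond, Si2-H2 has covered 54% of the way to its product bond order. Comparing the new silicon-silicon bond with the other two, Si3-Si2 is further along than Si3-H2 at the transition state, and at the transition state, Si3-Si2 is further along than Si2-H2. Where does that place the saddle point between reactant and product? The three forming and breaking bonds have made 59% of their change in bond order on average at the transition state, and this is a central transition state.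

Back to the orbitals: which partner gives electrons on the way up? Partner A has given up 0.03 e of charge at the transition state, and partner B has taken up 0.03 e of charge at the transition state.

That leaves two questions: how high is the climb, and where does the step end? For the energies, the setting, unless another is named: electronic energy, PBE0-D3(BJ)/def2-TZVP//B3LYP-D3(BJ)/def2-SVP, the gas phase, with a barrier measured from the complex of the two partners. The calculation gives a 4.3 kcal/mol barrier in electronic energy above the complex of the two partners at PBE0-D3(BJ)/def2-TZVP//B3LYP-D3(BJ)/def2-SVP in the gas phase. The step ends with a -39.7 kcal/mol reaction energy in electronic energy between the minima at the two ends of the path at PBE0-D3(BJ)/def2-TZVP//B3LYP-D3(BJ)/def2-SVP in the gas phase.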